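On seeing `CO[c:5]1[cH:6][cH:1]o[cH:2]1.COC(OC)[CH:9]=[O:7]>>COC(OC)[C@H:9]1[C@H:1]2O[C@H:2]([C:5](OC)=[CH:6]2)[O:7]1`, the forecaster thought that the methoxy group on C5 should enrich the five-membered ring in electrons. As drawn, from left to right, this step is a hetero-Diels-Alder reaction of a diene with a heterodienophile. Partner A is `CO[c:5]1[cH:6][cH:1]o[cH:2]1`, which bears C1, C2, C5 and C6, and partner B is `COC([CH:9]=[O:7])OC`, which bears O7 and C9.

What can be read off the drawing before anything is computed? In partner A, C1 and C2 both stand next to the ring oxygen, and C5 carries the methoxy group. In partner B, C9 is the aldehyde carbon, doubly bonded to O7, and it carries the dimethoxymethyl group. Two bonds form, C1-C9 and C2-O7. C6-C5 rises to a double bond, while C1-C6, C5-C2 and C9-O7 each drop to a single bond. That much is drawing; what has to be known next is what the change costs and how the saddle point looks.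

First, the height of the climb. The forecaster reasoned that an aldehyde should be a weak dienophile. It reasoned that the ring should have to surrender its stabilisation along the way. The forecaster concluded that both costs should show in the barrier of a reaction in the gas phase without a catalyst.

Second, the lengths at the saddle point. The forecaster pictured the ring as the nucleophile and C9 as the electrophile. It expected C1-C9 to be the more advanced of the two forming bonds. The forecaster thought that C2-O7 should join two atoms of somewhat nucleophilic character, and that it should stay noticeably longer.

Third, the look of the transition state. The forecaster expected the ring to have lost its planarity only in part. It reasoned that one fairly advanced bond beside one loose bond should put the transition state in the middle of the coordinate.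

What, then, does the calculation give? Energies are given in electronic energy at ωB97M-V/def2-TZVP//B3LYP-D3(BJ)/def2-SVP in the gas phase and a barrier is counted from the separated molecules, unless something else is named. Between the two sides the calculation finds a reaction energy that comes to -8.2 kcal/mol between the separate, relaxed molecules of the two sides, in electronic energy at ωB97M-V/def2-TZVP//B3LYP-D3(BJ)/def2-SVP in the gas phase. The path is the exo one, and at the transition state the reacting atoms form a ring of six atoms. How many stages does it take? The path runs in one stage. How high is the saddle point, and does the answer depend on the method? Level after level on the same structures (the saddle point and the minima on both sides, from B3LYP-D3(BJ)/def2-SVP), the barrier in electronic energy above the separated molecules in the gas phase reads 18.3 kcal/mol at B3LYP-D3(BJ)/def2-SVP, 21.8 kcal/mol at B3LYP-D3(BJ)/def2-TZVP, 18.3 kcal/mol at M06-2X/6-31G(d), 21.4 kcal/mol at ωB97X-D/6-311+G(d,p) and 20.5 kcal/mol at ωB97M-V/def2-TZVP. The blind forecast of 25.0 kcal/mol for the barrier in electronic energy above the separated molecules at ωB97M-V/def2-TZVP//B3LYP-D3(BJ)/def2-SVP in the gas phase turned out 4.5 kcal/mol too high.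

What about the carbon-carbon distance? The optimised structure has C1-C9 at 1.84 Å at the transition state. The forecast of 2.05 Å for C1-C9 turned out 0.21 Å too long. And the carbon-oxygen distance? The same structure shows C2-O7 at 2.07 Å. The forecast of 2.38 Å for C2-O7 turned out 0.31 Å too long. A distance needs a yardstick, so what do the finished bonds measure? The other end of the path has C1-C9 at 1.56 Å at the product end of the path and C2-O7 at 1.44 Å.

How much charge has moved between the partners at the saddle point? Bond orders are Wiberg bond orders in the IAO basis and charges are IAO charges, at B3LYP-D3(BJ)/def2-SVP. Partner A has given up 0.33 e of charge at the transition state, and partner B has taken up 0.33 e of charge at the transition state. Which pair of frontier orbitals stands nearer? The gap from the HOMO of partner B to the LUMO of partner A at B3LYP-D3(BJ)/def2-SVP, 7.3 eV, is larger than the gap from the HOMO of partner A to the LUMO of partner B at B3LYP-D3(BJ)/def2-SVP, 4.7 eV.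

What has happened to the old bonds? Within partner A the saddle point carries a bond order of 1.50 for C6-C5 at the transition state, a bond order of 1.19 for C1-C6 and a bond order of 1.20 for C5-C2. The carbonyl of partner B has a bond order of 1.35 for C9-O7. And the new bonds? The same structure carries a bond order of 0.60 for C1-C9 and a bond order of 0.34 for C2-O7. Put as progress, C1-C9 has made 63% of its change in bond order, and C2-O7 has made 37% of its change in bond order. The two forming bonds have made 50% of their change in bond order on average. The blind forecast that the transition state would be central holds: the transition state is central.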